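`C[CH2:2]\[CH:7]=[CH:4]/[CH:3]=[CH:9]\C=C\Cl`

Look at the two ends of the reacting stretch. C2 carries a methyl group and two hydrogens, one of them named H2. C9 carries one hydrogen and a chloroethenyl group, with the chlorine on that group's terminal carbon. The reaction as drawn is `C[CH2:2]\[CH:7]=[CH:4]/[CH:3]=[CH:9]\C=C\Cl>>C/[CH:2]=[CH:7]/[CH:4]=[CH:3]\[CH2:9]/C=C/Cl`. As drawn, from left to right, this step is a [1,5]-sigmatropic hydrogen shift.

What is the reactant? It is an open chain of eight carbons with three double bonds in a row, each pair joined by one single bond: C7 to C4, C3 to C9, and then the two carbons of the chloroethenyl group. C2 is the saturated carbon bonded to C7, and the methyl group ends the chain on that side. Between C2 and C9 stand C7, C4 and C3, each with one hydrogen. As drawn, C2 and C3 are cis across the double bond between C7 and C4, and C4 and the chloroethenyl group are cis across the double bond between C3 and C9. Within the chloroethenyl group, the chlorine and C9 are trans.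

Which bonds change? H2-C2 breaks and H2-C9 forms. Along the carbons in between, each bond changes its order: C2-C7 rises to a double bond, C7-C4 drops to a single bond, C4-C3 rises to a double bond, and C3-C9 drops to a single bond. The methyl group and the chloroethenyl group keep their own bonds.

What is new in the product? C9 is now a saturated carbon with two hydrogens, the former H2 among them, and it separates the chloroethenyl group from a diene running from C2 to C3. C2 now bears the methyl group and one hydrogen. The methyl group and C4 are trans across the new double bond C2-C7, and C7 and C9 are cis across the new double bond C4-C3.

Counted from the reactant at its lowest located minimum; in this class one molecule passes through the saddle point; all at B3LYP-D3(BJ)/def2-SVP, geometries and harmonic frequencies too, as an ideal gas at 298.15 K and 1 atm. The Gibbs free energy of activation is the electronic barrier plus the changes in zero-point energy and thermal enthalpy, plus the entropy term, which is minus the temperature times the change in entropy. A correction of -2.2 kcal/mol leads from 39.9 kcal/mol in electronic energy to 37.7 kcal/mol in free energy. Over 610 counted reactions of the class: a median of -1.9 kcal/mol, -2.9 kcal/mol to -1.1 kcal/mol for four in five; here it lies inside that range. Taking 1.9 kcal/mol off the electronic barrier of each of these reactions gave the one in free energy to within 1.0 kcal/mol in at least four cases in five: the margin to keep. 39.9 kcal/mol less 1.9 kcal/mol leaves 38.0 kcal/mol; computed: 37.7 kcal/mol; the gap, 0.3 kcal/mol, lies inside the margin.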